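The one bond that has to break in `C[Si](C)(C)O[C:4]1=[CH:9][C:1](=O)[C@H:8]1Cl>>C[Si](C)(C)O/[C:4]([CH:9]=[C:1]=O)=[CH:8]\Cl` is C1-C8, the ring bond between the carbonyl carbon C1 and the chlorine-bearing carbon C8. No bond has to form between atoms that start apart. The rest is a reshuffling of the bonds already there: C1-C9 rises to a double bond, C4-C8 rises to a double bond, and C9-C4 drops to a single bond. The drawn reactant has a four-membered ring, and the product is an open chain. The silyloxy group stays on C4, and the chlorine stays on C8. As drawn, from left to right, this step is an electrocyclic ring opening of a cyclobutenone to a vinylketene.

Before I plan around a barrier, I want to know which barrier I am reading. How high is the climb from the reactant to the saddle point? How far does that figure move from one kind of energy to the next? From which point is it counted? Where does the step end up?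

For the numbers, unless the sentence names something else, read every energy as electronic energy at ωB97M-V/def2-TZVP on geometries from B3LYP-D3(BJ)/def2-SVP in the gas phase and every barrier as measured from the reactant at its lowest located minimum. The ring opening has a barrier that comes to 25.3 kcal/mol above the reactant at its lowest located minimum, in electronic energy at ωB97M-V/def2-TZVP//B3LYP-D3(BJ)/def2-SVP in the gas phase. Now take the kinds of energy in turn. With zero-point energy included, the saddle point sits at a barrier that comes to 23.5 kcal/mol above the reactant at its lowest located minimum, in electronic energy with zero-point energy at ωB97M-V/def2-TZVP//B3LYP-D3(BJ)/def2-SVP in the gas phase. Enthalpy gives a barrier that comes to 23.6 kcal/mol above the reactant at its lowest located minimum, in enthalpy at ωB97M-V/def2-TZVP//B3LYP-D3(BJ)/def2-SVP in the gas phase.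

The free energy of activation is the gap in free energy between the saddle point and the starting state, the quantity that goes into the rate of a step. The calculation assigns the opening a barrier that comes to 23.3 kcal/mol above the reactant at its lowest located minimum, in free energy (harmonic, 1 atm) at ωB97M-V/def2-TZVP//B3LYP-D3(BJ)/def2-SVP in the gas phase. A different handling of the low modes gives a barrier that comes to 23.4 kcal/mol above the reactant at its lowest located minimum, in free energy (low modes after Grimme, 1 atm) at ωB97M-V/def2-TZVP//B3LYP-D3(BJ)/def2-SVP in the gas phase. Switching the standard state gives a barrier that comes to 23.3 kcal/mol above the reactant at its lowest located minimum, in free energy (harmonic, 1 M) at ωB97M-V/def2-TZVP//B3LYP-D3(BJ)/def2-SVP in the gas phase. With the low-mode handling, the same switch gives a barrier that comes to 23.4 kcal/mol above the reactant at its lowest located minimum, in free energy (low modes after Grimme, 1 M) at ωB97M-V/def2-TZVP//B3LYP-D3(BJ)/def2-SVP in the gas phase.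

Then there is the starting point of the count. Up to here, every figure has started from the reactant at its lowest located minimum. The path also has a starting minimum of its own. That count gives the opening a barrier that comes to 25.3 kcal/mol above the minimum at the reactant end of the path, in electronic energy at ωB97M-V/def2-TZVP//B3LYP-D3(BJ)/def2-SVP in the gas phase.

Where does the step lead? The opening has a reaction energy of 6.6 kcal/mol between the minima at the two ends of the path, in electronic energy at ωB97M-V/def2-TZVP//B3LYP-D3(BJ)/def2-SVP in the gas phase. The step also has a reaction energy of 5.7 kcal/mol between the minima at the two ends of the path, in electronic energy at B3LYP-D3(BJ)/def2-SVP in the gas phase.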